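Start with what is on the page. The formyl member, `CO[C:4]1=[C:3](C=O)[C@H:2]2CC[C@@H:1]1[C:7]2=[O:9]`, and the nitro member, `CO[C:4]1=[C:3]([N+](=O)[O-])[C@H:2]2CC[C@@H:1]1[C:7]2=[O:9]`, are the same bicyclic ketone apart from one group. The ketone carbon C7 bridges C1 and C2, and in this step C1-C7 and C2-C7 both break. C7 and O9 leave as carbon monoxide. The ring left behind is a cyclohexadiene, `CO[C:4]1=[CH:1]CC[CH:2]=[C:3]1C=O` in the formyl case and `CO[C:4]1=[CH:1]CC[CH:2]=[C:3]1[N+](=O)[O-]` in the nitro case. C4 carries a methoxy group in both members. C3 carries the group that changes. No bond to C3 breaks, but C3 sits next to the bridgehead C2, and C3-C4 drops to a single bond while C2-C3 and C1-C4 rise to double bonds and C7-O9 rises to a triple bond.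

From these structures the forecaster reasoned that the transition state would already carry much of the new diene. It reasoned that the group on C3 should then help the transition state through its link to the methoxy group across that diene, a mistaken premise, since the two groups are directly conjugated through the reactant's alkene but only cross-conjugated in the diene. A nitro group should pull electrons harder than a formyl group, and on the forecaster's premise it should steady the transition state more, relative to the reactant. The forecaster concluded that the nitro member would have the lower barrier, and it guessed a size for the gap.

Energies are given in electronic energy at ωB97M-V/def2-TZVP//B3LYP-D3(BJ)/def2-SVP in the gas phase, unless something else is named, and a barrier is counted from the reactant at its lowest located minimum. The blind forecast that the nitro member would have the lower barrier does not hold: the barrier in electronic energy above the reactant at its lowest located minimum at ωB97M-V/def2-TZVP//B3LYP-D3(BJ)/def2-SVP in the gas phase for the formyl member, 36.8 kcal/mol, is lower than that for the nitro member, 38.5 kcal/mol. As for the size of the gap, the blind forecast of 2.0 kcal/mol for the gap by which the nitro member would lie below the other, both barriers taken in electronic energy above the reactant at its lowest located minimum at ωB97M-V/def2-TZVP//B3LYP-D3(BJ)/def2-SVP in the gas phase, came out 3.7 kcal/mol too large. From one member to the other, the barrier in electronic energy above the reactant at its lowest located minimum at ωB97M-V/def2-TZVP//B3LYP-D3(BJ)/def2-SVP in the gas phase of the nitro member lies 1.7 kcal/mol above that of the formyl member.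

Now the two transition states. By bond order is meant the Wiberg bond order in the IAO basis, by charge the IAO charge, at B3LYP-D3(BJ)/def2-SVP. The group on C3 stands next to C2. The next bond to ask about is C2-C7, along with the charges on C1 and C7. In the calculation, the two members are about the same in the share of its change in bond order that C2-C7 has made, the charge on C1 and the charge on C7, all at the transition state. The optimised structures have C2 with a charge of -0.06 e at the transition state of the formyl member and C2 with a charge of -0.08 e at the transition state of the nitro member.

The other bond to look at is C1-C7, at the bridgehead next to C4. Here the share of its change in bond order that C1-C7 has made at the transition state of the formyl member, 72%, is larger than that at the transition state of the nitro member, 66%. Within each member, C1-C7 is further along than C2-C7 at the transition state of the formyl member, and at the transition state of the nitro member, C1-C7 is further along than C2-C7. Along the path, the transition state is central in both members.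

For the end of the step, the reaction energy in electronic energy between the separate, relaxed molecules of the two sides at ωB97M-V/def2-TZVP//B3LYP-D3(BJ)/def2-SVP in the gas phase for the formyl member, 7.5 kcal/mol, and that for the nitro member, 7.6 kcal/mol, are about the same. For comparison, the barrier in electronic energy above the reactant at its lowest located minimum at B3LYP-D3(BJ)/def2-SVP in the gas phase for the formyl member, 35.2 kcal/mol, is lower than that for the nitro member, 36.6 kcal/mol.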